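`C[C:9]([CH:1]=[CH2:7])=[CH2:5].c1csc([CH:6]=[O:8])c1`

Look at the ring of atoms in which the bonds change: C5, C9, C1 and C7 of one molecule, C6 and O8 of the other. At the saddle point these reacting atoms form a ring of six, and its shape is endo. Let us read the step from the drawings.

The diene is `C[C:9]([CH:1]=[CH2:7])=[CH2:5]`, with a methyl group on C9. Its partner is the aldehyde `c1csc([CH:6]=[O:8])c1`, where C6 carries a thiophene ring. What has to happen for `C[C:9]1=[CH:1][CH2:7][O:8][C@H:6](c2cccs2)[CH2:5]1` to appear? Two bonds form: C5-C6 is a new bond between carbons, and C7-O8 is a new bond from carbon to oxygen. Three double bonds give way: C5-C9 drops to a single bond, C1-C7 drops to a single bond, and C6-O8 drops to a single bond. In the middle of the old diene, C9-C1 rises to a double bond. You end with an oxygen-containing ring that keeps the methyl group on C9 and the thiophene on C6.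

Now, how are energies counted here? You need the convention: barriers are counted from the separated molecules; unless something else is named they are given in electronic energy, in the gas phase, at B3LYP-D3(BJ)/def2-SVP. The saddle point and the minima on both sides were optimised there, and every other level is a single point on those structures.

So two questions stand open. How high is the barrier at the geometry's own level? And what does each other level make of the same step?

For the saddle point of this step, the barrier in electronic energy above the separated molecules in the gas phase, always with the saddle point and the minima on both sides as optimised at B3LYP-D3(BJ)/def2-SVP, comes to 19.6 kcal/mol at B3LYP-D3(BJ)/def2-SVP, 19.7 kcal/mol at B3LYP-D3(BJ)/6-31G(d), 23.1 kcal/mol at M06-2X/6-311+G(d,p), 24.9 kcal/mol at M06-2X/def2-TZVP, 20.7 kcal/mol at PBE0-D3(BJ)/def2-TZVP and 22.6 kcal/mol at ωB97X-D/def2-SVP.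

What about the reaction energy? At the geometry's own level the step has a reaction energy of -22.0 kcal/mol in electronic energy between the separate, relaxed molecules of the two sides at B3LYP-D3(BJ)/def2-SVP in the gas phase. With the other basis set you find a reaction energy of -21.1 kcal/mol in electronic energy between the separate, relaxed molecules of the two sides at B3LYP-D3(BJ)/6-31G(d)//B3LYP-D3(BJ)/def2-SVP in the gas phase. The next level yields a reaction energy of -24.1 kcal/mol in electronic energy between the separate, relaxed molecules of the two sides at M06-2X/6-311+G(d,p)//B3LYP-D3(BJ)/def2-SVP in the gas phase. Its partner level has a reaction energy of -23.1 kcal/mol in electronic energy between the separate, relaxed molecules of the two sides at M06-2X/def2-TZVP//B3LYP-D3(BJ)/def2-SVP in the gas phase. Then comes a reaction energy of -25.0 kcal/mol in electronic energy between the separate, relaxed molecules of the two sides at PBE0-D3(BJ)/def2-TZVP//B3LYP-D3(BJ)/def2-SVP in the gas phase. The list closes with a reaction energy of -28.1 kcal/mol in electronic energy between the separate, relaxed molecules of the two sides at ωB97X-D/def2-SVP//B3LYP-D3(BJ)/def2-SVP in the gas phase.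

Now the shifts of the barrier, in the same order of levels. To begin, going from B3LYP-D3(BJ)/def2-SVP to B3LYP-D3(BJ)/6-31G(d)//B3LYP-D3(BJ)/def2-SVP, in electronic energy in the gas phase, moves the barrier, counted from the separated molecules, by 0.1 kcal/mol, which counts as about the same. Next, going from B3LYP-D3(BJ)/def2-SVP to M06-2X/6-311+G(d,p)//B3LYP-D3(BJ)/def2-SVP, in electronic energy in the gas phase, raises the barrier, counted from the separated molecules, by 3.5 kcal/mol. Then, going from B3LYP-D3(BJ)/def2-SVP to M06-2X/def2-TZVP//B3LYP-D3(BJ)/def2-SVP, in electronic energy in the gas phase, raises the barrier, counted from the separated molecules, by 5.3 kcal/mol. After that, going from B3LYP-D3(BJ)/def2-SVP to PBE0-D3(BJ)/def2-TZVP//B3LYP-D3(BJ)/def2-SVP, in electronic energy in the gas phase, raises the barrier, counted from the separated molecules, by 1.1 kcal/mol. Finally, going from B3LYP-D3(BJ)/def2-SVP to ωB97X-D/def2-SVP//B3LYP-D3(BJ)/def2-SVP, in electronic energy in the gas phase, raises the barrier, counted from the separated molecules, by 3.1 kcal/mol.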